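Which bonds change at the labelled atoms in `COC(=O)Oc1cccc[c:2]1[O:6]/[C:5](C)=[N:4]/C>>COC(=O)Oc1cccc[c:2]1[N:4](C)[C:5](C)=[O:6]`, and what does the calculation say of the barrier of this step? As drawn, from left to right, this step is a Chapman rearrangement.

The bond C2-N4 has to be made and the bond C2-O6 has to be broken. The reactant is an aryl imidate built on a six-membered benzene ring. C2 is a ring carbon that carries O6, and O6 is joined by a single bond to C5. C5 bears a methyl group and a double bond to N4, and N4 bears another methyl group. One of the two ring neighbours of C2 carries an oxygen atom, and that oxygen belongs to a methyl carbonate group. Read outward from C2, the chain of reacting atoms in the reactant is O6, C5, N4. The product is an amide and an isomer of the reactant. Read outward from C2, its chain is N4, C5, O6. N4 now has three neighbours, all joined by single bonds: C2, the carbon of its methyl group and C5. C5, with its methyl group, is the carbonyl carbon, and O6 is the carbonyl oxygen, bonded to C5 alone. In the drawing, O6-C5 rises to a double bond and C5-N4 drops to a single bond.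

The structures are the gas-phase ones throughout, and a solvent model is laid on them in single-point calculations; all barriers rest on electronic energies from B3LYP-D3(BJ)/def2-SVP; barriers are heights above the reactant at its lowest located minimum. From the gas phase to a conductor-like polarizable continuum model of acetonitrile this step's barrier goes from 39.7 kcal/mol to 37.6 kcal/mol; the shift with the change of medium is -2.1 kcal/mol. Looking at all 151 counted steps of this class, the same change of medium shifts the barrier by -2.1 kcal/mol in the median, and by -3.5 kcal/mol to -1.1 kcal/mol in eight of ten; this step belongs to those counted and lies within that span. Should a further step of the class come up, the estimate of the barrier in the conductor-like model of acetonitrile is the value in the gas phase less 2.1 kcal/mol; that estimate has a margin of 1.4 kcal/mol, the farthest that the span runs from its median; the margin takes up the spread of the shift: how near a continuum model comes to a real solvent is another matter; the margin of this class is larger than half of its median shift (1.4 kcal/mol against 2.1 kcal/mol): in eight of ten counted steps the barrier shifts the same way, by -3.5 kcal/mol at one end and -1.1 kcal/mol at the other. Put to this step, the rule gives 39.7 kcal/mol less 2.1 kcal/mol, or 37.6 kcal/mol: to the tenth the barrier computed in the conductor-like model of acetonitrile; the barrier in the gas phase, left as it is, lies 2.1 kcal/mol from the value computed in the conductor-like model of acetonitrile.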